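In the reaction as drawn, `[CH:8]#[N+:1][CH2-:5].CCOC(=O)/[CH:2]=[CH:9]/C>>CCOC(=O)[C@H:2]1[CH:8]=[N:1][CH2:5][C@@H:9]1C`, an ethyl ester group sits on C2 and a methyl group on C9, the two carbons of the alkene, while C8 of the ylide carries a single hydrogen. The step drawn here, read from left to right, is a 1,3-dipolar cycloaddition of a nitrile ylide to an alkene. The ylide is a chain of three atoms: C8 is triply bonded to N1, which bears a formal positive charge, and N1 is bonded to C5, a methylene end with a formal negative charge. The alkene partner has its ester and methyl groups trans across the double bond C2-C9. Two bonds form: C8-C2 joins one end of the ylide to the ester-bearing carbon, and C5-C9 joins the methylene end to the methyl-bearing carbon. C2-C9 drops to a single bond. The triple bond of the ylide appears as a double bond in the product, which carries no formal charges. The product is a five-membered ring of C2, C8, N1, C5 and C9, with stereocentres at C2 and C9. The level is B3LYP-D3(BJ)/def2-SVP throughout, and the kind of energy is electronic; a solvent model enters by single points alone, on the geometries optimised in the gas phase; as its zero a barrier has the separated molecules. The barrier of this step is 2.1 kcal/mol in the gas phase, 2.8 kcal/mol in a conductor-like polarizable continuum model of toluene; that makes a shift of +0.7 kcal/mol. Taking the 166 counted steps of the class together, the shift of the barrier has +1.0 kcal/mol as its median and +0.5 kcal/mol to +1.5 kcal/mol as the span of eight in ten; this step is one of the counted; it lies within that span. For a further step that belongs to this class, the class's rule gives that step's barrier in the conductor-like model of toluene as the one in the gas phase plus 1.0 kcal/mol; the margin on that is 0.5 kcal/mol (so far does the span reach from its median); the margin speaks of the shift alone and leaves open whether the continuum model is right. On the present step 2.1 kcal/mol plus 1.0 kcal/mol comes out at 3.1 kcal/mol; in the conductor-like model of toluene the calculation finds 2.8 kcal/mol, so that 0.3 kcal/mol lies between the two, inside the margin; the barrier in the gas phase, left as it is, lies 0.7 kcal/mol from the value computed in the conductor-like model of toluene.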